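The bonds to make and to break are read from the labelled reaction `COC(=O)[N:6]=[N+:7]=[N-:9].FC(F)(F)OC[C:5]#[CH:8]>>COC(=O)[n:6]1[n:7][n:9][cH:8][c:5]1COC(F)(F)F`. The step drawn here, read from left to right, is a 1,3-dipolar cycloaddition of an azide to an alkyne. Two bonds are new on the product side, N6-C5 and N9-C8, and none breaks. The azide `COC(=O)[N:6]=[N+:7]=[N-:9]` is a chain of three nitrogen atoms, N6, N7 and N9, with a formal positive charge on N7 and a formal negative charge on N9. N6 also carries the carbonyl carbon of a methoxycarbonyl group, whereas N9 has N7 as its sole neighbour. The alkyne `[CH:8]#[C:5]COC(F)(F)F` has its triple bond between C5 and C8. C5 carries a methylene group, whose oxygen bears a trifluoromethyl group, and C8 carries a hydrogen atom. The product `COC(=O)[n:6]1[n:7][n:9][cH:8][c:5]1COC(F)(F)F` is a triazole with a five-membered ring and no formal charges. Its ring runs from N6 through N7, N9 and C8 to C5, and the new bond N6-C5 closes it. The triple bond between C5 and C8 is gone on this side, and the two carbons are ring neighbours. The alkyne carbon with the methylene group is joined to the azide nitrogen with the methoxycarbonyl group, and the alkyne carbon with the hydrogen atom is joined to the end nitrogen of the azide. The methoxycarbonyl group on N6 and the methylene group on C5 stand on adjacent ring atoms. Both levels are run on one set of geometries, from B3LYP-D3(BJ)/def2-SVP; a reaction energy is the difference between the separate, relaxed molecules of the two sides; the comparison is of electronic energies in the gas phase. At B3LYP/def2-SVP this step's reaction energy is -63.4 kcal/mol; at B3LYP-D3(BJ)/def2-SVP it is -69.6 kcal/mol: the reaction energy shifts by -6.2 kcal/mol. In this class, with 427 steps counted, the median shift is -6.7 kcal/mol and eight of ten fall between -8.2 kcal/mol and -5.3 kcal/mol; this step, one of those counted, lies inside that span. For a further step in this class, its reaction energy at B3LYP/def2-SVP less 6.7 kcal/mol stands for the one at B3LYP-D3(BJ)/def2-SVP, allowing 1.5 kcal/mol, that span's farthest reach from its median; the margin tells how well the one level can stand in for the other in this class, not how accurate either is. This step by the rule: -63.4 kcal/mol less 6.7 kcal/mol comes to -70.1 kcal/mol, against -69.6 kcal/mol at B3LYP-D3(BJ)/def2-SVP; the difference, 0.5 kcal/mol, is inside the margin.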